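The reactant `CC(C)(C)[C:6](/[CH:1]=[C:7](/C)[O:9][CH:3]=O)=[O:2]` carries a tert-butyl group on the carbonyl carbon C6, a methyl group on C7 and a formyl group on O9, with C3 as the formyl carbon. C1 stands between C6 and C7 and bears a single hydrogen. C1-C7 is drawn as a double bond, O2 is the carbonyl oxygen on C6, and O9 is joined to both C7 and C3. The double bond is drawn with O9 on the same side as C6 and the methyl group across from it. The structure bears no formal charge.

The product is `CC(C)(C)/[C:6](=[CH:1]/[C:7](C)=[O:9])[O:2][CH:3]=O`. It holds the same atoms, and the difference lies in the connections: C3 now sits on O2, at the carbon with the tert-butyl group, and the methyl-bearing C7 has become a carbonyl carbon with O9 as its oxygen. Read from the two drawings, the step carries the formyl group from one oxygen to the other across the chain O9, C7, C1, C6, O2. In the same drawings, the carbonyl group and the carbon-carbon double bond trade places, the double bond standing at C6-C1 in the product. The hydrogens on C1 and C3 stay on their atoms, and the tert-butyl and methyl groups stay on theirs. The formyl group keeps its own carbonyl oxygen, which appears in none of the bonds that change. How high is the saddle point between these two structures?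

Energies are electronic, at B3LYP-D3(BJ)/def2-SVP; the barrier is counted from the minimum at the reactant end of the path; each number in a solvent rests on single points at the gas-phase geometries and is set against the gas phase; 0.5 kcal/mol or less counts as about the same. For this transfer of the formyl group, the calculation gives a barrier of 10.4 kcal/mol in the gas phase. Acetonitrile raises the barrier by 0.1 kcal/mol in the conductor-like model and lowers it by 0.2 kcal/mol in SMD: both count as about the same as in the gas phase. Toluene raises the barrier by 0.1 kcal/mol in the conductor-like model and lowers it by 0.3 kcal/mol in SMD: both count as about the same as in the gas phase. Between the two solvents in the conductor-like model the barrier differs by 0.0 kcal/mol, which counts as about the same. By charge is meant the IAO charge. The labelled atoms are, as drawn, the formyl carbon C3, the oxygens O2 and O9, and the chain carbons C6, C1 and C7: at them O2-C3 forms, O9-C3 breaks, C6-C1 rises to a double bond, C7-O9 rises to a double bond, O2-C6 drops to a single bond and C1-C7 drops to a single bond. The labelled atoms bear 0.12 e more charge, whatever its sign, at the transition state than at the reactant end of the path. In every 100 steps computed alike whose labelled atoms bear over 0.10 e more charge, signs aside, at the transition state, acetonitrile in the conductor-like model lowers the barrier in 64, raises it in 16 and leaves it about the same in 20: this step belongs to the 20 with about the same barrier; in SMD acetonitrile leaves this step's barrier about the same.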